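`Cc1cc(-c2ccccn2)c[c:5]([N:9]=[N+:3]=[N-:4])[n:2]1`

Let's start at the board. We have a six-membered ring with the nitrogen N2 in it. An azide chain sits on C5, right next to N2. On the other side of N2 the ring carbon carries a methyl group, and across the ring from N2 stands a second six-membered ring with one nitrogen in it. Here is the step: `Cc1cc(-c2ccccn2)c[c:5]([N:9]=[N+:3]=[N-:4])[n:2]1>>Cc1cc(-c2ccccn2)c[c:5]2[n:9][n:3][n:4][n:2]12`. In the chain, N9 is bonded to C5, N3 is the middle atom and N4 is the end. As drawn, N2-N4 forms and no bond breaks. As drawn, from left to right, this step is an azide-tetrazole ring closure.

What can we say from the structures alone? Here is how a forecaster reasoned. The forecaster expected the lowest minimum of the reactant to hold the azide turned away from N2. It reasoned that the form ready to close would cost energy. It thought that closure would have to bend the nearly linear azide and build a weak bond between two atoms with lone pairs. The forecaster judged both to be costs on the way up. For the end of the step, the forecaster reasoned that the new bond and the closed bicyclic system would be set against the loss of the stable azide chain and four neighbouring nitrogens with repelling lone pairs. It expected these to nearly cancel. It expected the methyl group and the second ring to count against the closed form. The forecaster concluded that the closed form should still lie downhill of the azide.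

How high is the climb, then? For the energies we fix the ground rules: here the level is ωB97M-V/def2-TZVP//B3LYP-D3(BJ)/def2-SVP in the gas phase, energies are told in electronic energy and a barrier is measured from the reactant at its lowest located minimum, save where something else is named. In the calculation, the ring closure faces a 19.3 kcal/mol barrier at ωB97M-V/def2-TZVP//B3LYP-D3(BJ)/def2-SVP in the gas phase, in electronic energy, above the reactant at its lowest located minimum. As for the climb, the blind forecast of 23.0 kcal/mol for the barrier in electronic energy above the reactant at its lowest located minimum at ωB97M-V/def2-TZVP//B3LYP-D3(BJ)/def2-SVP in the gas phase turned out 3.7 kcal/mol too high.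

From where do we count? The other starting point is the minimum at the reactant end of the path. There the calculation has a 19.3 kcal/mol barrier at ωB97M-V/def2-TZVP//B3LYP-D3(BJ)/def2-SVP in the gas phase, in electronic energy, above the minimum at the reactant end of the path.

Now the level of theory. Level after level on the same structures (the saddle point and the minima on both sides, from B3LYP-D3(BJ)/def2-SVP), the barrier in electronic energy above the reactant at its lowest located minimum in the gas phase reads 19.4 kcal/mol at B3LYP-D3(BJ)/def2-SVP, 19.5 kcal/mol at B3LYP-D3(BJ)/def2-TZVP, 20.1 kcal/mol at ωB97X-D/6-311+G(d,p), 20.9 kcal/mol at ωB97X-D/def2-SVP and 19.3 kcal/mol at ωB97M-V/def2-TZVP. We go through the shifts one at a time. Set against B3LYP-D3(BJ)/def2-SVP, B3LYP-D3(BJ)/def2-TZVP//B3LYP-D3(BJ)/def2-SVP moves the barrier, counted from the reactant at its lowest located minimum, by 0.1 kcal/mol: the two values count as about the same; both barriers are in electronic energy in the gas phase. Our second line on the board says that, set against B3LYP-D3(BJ)/def2-SVP, ωB97X-D/6-311+G(d,p)//B3LYP-D3(BJ)/def2-SVP moves the barrier, counted from the reactant at its lowest located minimum, by 0.7 kcal/mol: the two values count as about the same; both barriers are in electronic energy in the gas phase. Our third line says that, set against B3LYP-D3(BJ)/def2-SVP, ωB97X-D/def2-SVP//B3LYP-D3(BJ)/def2-SVP raises the barrier, counted from the reactant at its lowest located minimum, by 1.5 kcal/mol; both barriers are in electronic energy in the gas phase.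

Last come the four solvent shifts. For one solvent, going from the gas phase to a conductor-like polarizable continuum model of acetonitrile at B3LYP-D3(BJ)/def2-SVP, in electronic energy, lowers the barrier, counted from the reactant at its lowest located minimum, by 1.1 kcal/mol. With the second model, going from the gas phase to the SMD (solvation model based on density) continuum model of acetonitrile at B3LYP-D3(BJ)/def2-SVP, in electronic energy, lowers the barrier, counted from the reactant at its lowest located minimum, by 1.8 kcal/mol. For the other solvent, going from the gas phase to the SMD (solvation model based on density) continuum model of toluene at B3LYP-D3(BJ)/def2-SVP, in electronic energy, lowers the barrier, counted from the reactant at its lowest located minimum, by 1.3 kcal/mol. With its second model, going from the gas phase to a conductor-like polarizable continuum model of toluene at B3LYP-D3(BJ)/def2-SVP, in electronic energy, moves the barrier, counted from the reactant at its lowest located minimum, by 0.6 kcal/mol: the two values count as about the same.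

Where does the step lead? The path closes with a -6.6 kcal/mol reaction energy at ωB97M-V/def2-TZVP//B3LYP-D3(BJ)/def2-SVP in the gas phase, in electronic energy, between the minima at the two ends of the path. Beside it stands a -6.5 kcal/mol reaction energy at ωB97M-V/def2-TZVP//B3LYP-D3(BJ)/def2-SVP in the gas phase, in electronic energy, between the reactant and the product, each at its lowest located minimum. The geometry's own level has a -1.6 kcal/mol reaction energy at B3LYP-D3(BJ)/def2-SVP in the gas phase, in electronic energy, between the minima at the two ends of the path. The blind forecast of -2.0 kcal/mol for the reaction energy in electronic energy between the reactant and the product, each at its lowest located minimum at ωB97M-V/def2-TZVP//B3LYP-D3(BJ)/def2-SVP in the gas phase turned out 4.5 kcal/mol too high.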